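`C1CCC([C@@H:1]([CH:2]=[CH2:4])[S:3][C:6]#[N:8])C1>>C1CCC(/[CH:1]=[CH:2]/[CH2:4][N:8]=[C:6]=[S:3])C1`

`Brc1ccc([C@@H:1]([CH:2]=[CH2:4])[S:3][C:6]#[N:8])cc1>>Brc1ccc(/[CH:1]=[CH:2]/[CH2:4][N:8]=[C:6]=[S:3])cc1`

The pair shown is made of two reactions of a single class: from left to right as drawn, a [3,3]-sigmatropic rearrangement of an allylic cyanate or thiocyanate to an isocyanate or isothiocyanate each time.

The single change between the two structures is the group on C1: a cyclopentyl ring in the cyclopentyl member, a 4-bromophenyl ring in the 4-bromophenyl member. On the left-hand side of each reaction stands an allylic thiocyanate: C1 carries that group, the sulfur S3 and a vinyl group made up of C2 and C4, and S3 carries the cyano group of C6 and N8. On the right-hand side stands an allylic isothiocyanate, in which C4 is a methylene carbon and the chain from N8 through C6 ends at S3. In both reactions the right-hand side has the new bond N8-C4, and the bond S3-C1 is gone. C1-C2 rises to a double bond, C2-C4 drops to a single bond and C6-S3 rises to a double bond. N8-C6 is a triple bond on the left-hand side and a double bond on the right-hand side. On each side the changed group is bonded directly to C1, an atom whose bonds change, through one of its ring carbons. The bromine of the 4-bromophenyl member stands further off, para to that ring carbon.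

Gas phase and electronic energy are common to the four reaction energies; reactants and products keep the structures optimised at B3LYP-D3(BJ)/def2-SVP, at whichever level their energy is computed; right-hand side less left-hand side, taken between the reactant and the product, each at its lowest located minimum: that is either member's reaction energy; lower means more negative or less positive, and a lower member is named only where the two differ by more than 1.0 kcal/mol.

The cyclopentyl member has a reaction energy of -12.3 kcal/mol at B3LYP-D3(BJ)/def2-SVP, the 4-bromophenyl member one of -17.2 kcal/mol: the 4-bromophenyl member is lower in reaction energy by 4.9 kcal/mol.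

The cyclopentyl member's reaction energy at B3LYP-D3(BJ)/def2-TZVP amounts to -8.1 kcal/mol, the 4-bromophenyl member's to -11.9 kcal/mol: the 4-bromophenyl member is lower in reaction energy by 3.8 kcal/mol.

On paper, the 4-bromophenyl member's reaction forwards and the cyclopentyl member's backwards add up to an exchange, whose energy is the 4-bromophenyl member's reaction energy less the cyclopentyl member's.

The shifts from B3LYP-D3(BJ)/def2-SVP to B3LYP-D3(BJ)/def2-TZVP are +4.2 kcal/mol (the cyclopentyl member) and +5.3 kcal/mol (the 4-bromophenyl member); the difference reads -4.9 kcal/mol at B3LYP-D3(BJ)/def2-SVP and -3.8 kcal/mol at B3LYP-D3(BJ)/def2-TZVP and so changes by 1.1 kcal/mol.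

For this class the count runs over 206 pairs, which draw on 148 reactions: the median sizes are 2.3 kcal/mol for the shift of a reaction energy and 0.4 kcal/mol for the change of a difference; in eight pairs out of ten the change stays at 0.8 kcal/mol or less; 152 pairs can be ranked at B3LYP-D3(BJ)/def2-SVP, and at B3LYP-D3(BJ)/def2-TZVP the ranking is unchanged in 145, reversed in none and lost, as too close, in 7; that count includes this pair.

Given a further pair from this class, the difference at B3LYP-D3(BJ)/def2-SVP is kept as the estimate at B3LYP-D3(BJ)/def2-TZVP, with 0.8 kcal/mol either way covering eight cases out of ten; in 145 of the 152 ranked pairs the lower member stays the same; for a single reaction energy the median shift is 2.3 kcal/mol, two times the difference's 0.4 kcal/mol or more; the 0.8 kcal/mol reflects how the differences scatter, not how accurate either level is.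

For this pair the rule is off by 1.1 kcal/mol, a miss outside the 0.8 kcal/mol that covers eight pairs in ten; at B3LYP-D3(BJ)/def2-SVP as at B3LYP-D3(BJ)/def2-TZVP, the lower reaction energy belongs to the 4-bromophenyl member.

How often such an estimate holds was counted on some computed cases of the class; for further cases it may hold less often.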